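Let us begin at the board with the groups around the reacting atoms in `COC(=O)[C:4](/[CH:6]=[N:7]/C(C)(C)C)=[N+:3]=[N-:8]>>COC(=O)[c:4]1[cH:6][n:7](C(C)(C)C)[n:8][n:3]1`. C4 carries the methyl ester group and the diazo unit, with N3 bound to C4 and N8 at the outer end. N3 bears the formal plus charge and N8 the formal minus charge. Next to C4 stands C6, which has one hydrogen and a double bond to N7, and N7 bears the tert-butyl group. On the right, the ester group is still on C4 and the tert-butyl group is still on N7. The drawn product has a five-membered ring. The new bond is N7-N8. Along the chain, C6-C4 gains double-bond character, and N7-C6 and C4-N3 each drop to a single bond.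

As drawn, from left to right, this step is a ring closure of an alpha-diazoimine to a 1,2,3-triazole.

What would we say about the climb from these structures alone? The forecaster reasoned that the main cost would lie in reaching the cisoid arrangement about C4-C6 and in bending the diazo group. The forecaster expected the ester group to raise the barrier slightly by stabilizing the diazo reactant. It judged that C4 would keep much of that conjugation at the saddle point. It assumed that the tert-butyl group would cost little in the ring closure. The forecaster reasoned that turning the diazo group into two ring nitrogens should be strongly downhill.

To put numbers on the climb, we first fix our convention: energies are given in electronic energy at ωB97M-V/def2-TZVP//B3LYP-D3(BJ)/def2-SVP in the gas phase, unless something else is named, and a barrier is counted from the reactant at its lowest located minimum. On that footing, the ring closure has a barrier in electronic energy above the reactant at its lowest located minimum at ωB97M-V/def2-TZVP//B3LYP-D3(BJ)/def2-SVP in the gas phase that comes to 8.4 kcal/mol. The blind forecast of 14.0 kcal/mol for the barrier in electronic energy above the reactant at its lowest located minimum at ωB97M-V/def2-TZVP//B3LYP-D3(BJ)/def2-SVP in the gas phase was 5.6 kcal/mol too high.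

What happens to this climb when we swap the method on the board? Keeping the structures of the saddle point and of the minima on both sides as B3LYP-D3(BJ)/def2-SVP gave them, the barrier in electronic energy above the reactant at its lowest located minimum in the gas phase is 6.0 kcal/mol at B3LYP-D3(BJ)/def2-SVP, 9.2 kcal/mol at M06-2X/6-31G(d), 7.5 kcal/mol at ωB97X-D/def2-SVP, 8.7 kcal/mol at ωB97X-D/def2-TZVP and 8.4 kcal/mol at ωB97M-V/def2-TZVP. Now we take the shifts one at a time. In electronic energy in the gas phase, the change from B3LYP-D3(BJ)/def2-SVP to ωB97X-D/def2-SVP//B3LYP-D3(BJ)/def2-SVP raises the barrier, counted from the reactant at its lowest located minimum, by 1.5 kcal/mol. Next on our list, in electronic energy in the gas phase, the change from B3LYP-D3(BJ)/def2-SVP to ωB97X-D/def2-TZVP//B3LYP-D3(BJ)/def2-SVP raises the barrier, counted from the reactant at its lowest located minimum, by 2.7 kcal/mol. Beside these two we write one more: in electronic energy in the gas phase, the change from B3LYP-D3(BJ)/def2-SVP to M06-2X/6-31G(d)//B3LYP-D3(BJ)/def2-SVP raises the barrier, counted from the reactant at its lowest located minimum, by 3.2 kcal/mol.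

Where does the step lead us? The path ends with a -19.3 kcal/mol reaction energy in electronic energy between the minima at the two ends of the path at B3LYP-D3(BJ)/def2-SVP in the gas phase. The same two minima show a -23.4 kcal/mol reaction energy in electronic energy between the minima at the two ends of the path at ωB97M-V/def2-TZVP//B3LYP-D3(BJ)/def2-SVP in the gas phase. The separate molecules give a -23.4 kcal/mol reaction energy in electronic energy between the separate, relaxed molecules of the two sides at ωB97M-V/def2-TZVP//B3LYP-D3(BJ)/def2-SVP in the gas phase. The blind forecast of -30.0 kcal/mol for the reaction energy in electronic energy between the separate, relaxed molecules of the two sides at ωB97M-V/def2-TZVP//B3LYP-D3(BJ)/def2-SVP in the gas phase was 6.6 kcal/mol too low.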